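The question is which way round `C=C/C=C/OC` and `C=C(C#N)C#N` can join, and how high the barrier is on each of the two paths.

In `CO/[CH:3]=[CH:8]/[CH:4]=[CH2:7]` a methoxy group sits on C3, at one end of the four-carbon chain C3, C8, C4, C7, and C7 at the other end is a bare methylene carbon. In `N#C[C:9](C#N)=[CH2:1]` two cyano groups sit on C9, and its double-bond partner C1 is a bare methylene carbon. The two ends of the chain can meet the two ends of the double bond in two ways.

The meta path is drawn as `CO/[CH:3]=[CH:8]/[CH:4]=[CH2:7].N#C[C:9](C#N)=[CH2:1]>>CO[C@H:3]1[CH:8]=[CH:4][CH2:7][C:9](C#N)(C#N)[CH2:1]1`: C7-C9 forms and C3-C1 forms. The ortho path is drawn as `CO/[CH:3]=[CH:8]/[CH:4]=[CH2:7].N#C[C:9](C#N)=[CH2:1]>>CO[C@@H:3]1[CH:8]=[CH:4][CH2:7][CH2:1][C:9]1(C#N)C#N`: C7-C1 forms and C3-C9 forms. On either path two new bonds form and the product holds a six-membered ring. On both paths C4-C8 rises to a double bond, C7-C4 and C8-C3 drop to single bonds, and C9-C1 drops to a single bond.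

The forecaster reasoned that the methoxy group would push electron density through the chain and make C7 the most nucleophilic carbon. It reasoned that C3 would be the site best able to carry positive character. The forecaster thought that the two cyano groups would pull density away from C1 and make it the electrophilic end. It assumed that C9 would be the carbon best able to carry negative character. The forecaster argued that the ortho pairing would join the most nucleophilic carbon to the most electrophilic one and would support the charges at C3 and C9. It argued that the meta pairing would leave the charge separation poorly matched at both ends. The forecaster expected that the ortho path would lie clearly below the meta path.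

Unless the sentence names something else, read every energy as electronic energy at ωB97M-V/def2-TZVP on geometries from B3LYP-D3(BJ)/def2-SVP in the gas phase and every barrier as measured from the separated molecules. On the two barriers, the blind forecast that the ortho path would have the lower barrier holds: the barrier in electronic energy above the separated molecules at ωB97M-V/def2-TZVP//B3LYP-D3(BJ)/def2-SVP in the gas phase on the ortho path, 7.5 kcal/mol, is lower than that on the meta path, 16.0 kcal/mol. The blind forecast of 4.0 kcal/mol for the gap by which the ortho path would lie below the other, both barriers taken in electronic energy above the separated molecules at ωB97M-V/def2-TZVP//B3LYP-D3(BJ)/def2-SVP in the gas phase, came out 4.5 kcal/mol too small.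

How far have the new bonds come at each transition state? Bond orders are Wiberg bond orders in the IAO basis and charges are IAO charges, at B3LYP-D3(BJ)/def2-SVP. Both transition states have their reacting atoms in a ring of six atoms. C7-C9 has covered 29% of the way to its product bond order at the meta transition state, and C3-C1 has covered 48% of the way to its product bond order. Read side by side, at the meta transition state, C3-C1 is further along than C7-C9. The ortho path brings the other pair of bonds. C7-C1 has covered 45% of the way to its product bond order at the ortho transition state, and C3-C9 has covered 9% of the way to its product bond order. For this pair, at the ortho transition state, C3-C9 is less advanced than C7-C1. As for the position on the path, the transition state is early in both paths.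

Now the verdict on the two paths. In the calculation, the ortho path is favoured over the meta path, of the paths computed. The barrier in electronic energy above the separated molecules at ωB97M-V/def2-TZVP//B3LYP-D3(BJ)/def2-SVP in the gas phase of the meta path lies 8.5 kcal/mol above that of the ortho path.

Where do the two transition states differ in charge? At the methylene end of the chain, the charge on C7 at the meta transition state, -0.24 e, is more positive than that at the ortho transition state, -0.27 e. At the methoxy-bearing carbon, the charge on C3 at the meta transition state, 0.10 e, is more negative than that at the ortho transition state, 0.14 e. The two carbons of the other partner come next: a charge of -0.09 e on C9 at the meta transition state and a charge of -0.25 e on C1. Beside these stand a charge of -0.16 e on C9 at the ortho transition state and a charge of -0.20 e on C1.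

As for the two products, the reaction energy in electronic energy between the separate, relaxed molecules of the two sides at ωB97M-V/def2-TZVP//B3LYP-D3(BJ)/def2-SVP in the gas phase on the ortho path, -41.9 kcal/mol, and that on the meta path, -41.7 kcal/mol, are about the same. One further pair of barriers remains: the barrier in electronic energy above the separated molecules at B3LYP-D3(BJ)/def2-SVP in the gas phase on the ortho path, 0.0 kcal/mol, is lower than that on the meta path, 10.3 kcal/mol.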